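`C/[C:5](=[CH:1]\N)[CH:3](N)[CH:9]=O`

I start with the ring. Four carbons carry everything that changes: C1, C5, C3 and C9, and at the transition state these reacting atoms form a ring of four atoms.

Let me place them in the reactant, `C/[C:5](=[CH:1]\N)[CH:3](N)[CH:9]=O`. C5 bears the methyl group. It is doubly bonded to C1, and C1 carries an amino group. C5 is also singly bonded to C3. C3 carries the other amino group and the formyl carbon C9. That is the whole skeleton.

Now the product, `C/[C:5]([CH:1](N)[CH:9]=O)=[CH:3]/N`. The formyl group sits on C1. The double bond runs from C5 to C3. I write out the bookkeeping. C9-C1 forms. C3-C9 breaks. C3-C5 rises to a double bond. C5-C1 drops to a single bond. The formyl carbon moves from one end of a three-carbon unit to the other, and the double bond moves the opposite way.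

What do I still have to find out? Where on the path does the transition state lie? Do the bonds change in one go or in separate stages? How high is the climb?

I need conventions before I read anything. For the electronic side, the charges are IAO charges and the bond orders are of Wiberg's kind, in the IAO basis. For the energies, energies are given in electronic energy at B3LYP-D3(BJ)/def2-SVP in the gas phase, unless something else is named, and a barrier is counted from the minimum at the reactant end of the path.

Now I walk the path from the reactant end. I watch C9 and its two partners, C3 and C1. In the calculation, at 27% of the stretch of the path in which the bonds change the electronic energy at B3LYP-D3(BJ)/def2-SVP in the gas phase is 42.2 kcal/mol above the minimum at the reactant end of the path, with C9-C1 at 2.23 Å (bond order 0.19), C3-C9 at 1.82 Å (0.73).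

Next I want the top. Where is it? The computed path says that the transition state comes at 47% of the stretch of the path in which the bonds change. I take the verdict on its position as given: judged by how far the bond changes have come, the transition state is central.

How do the two bonds to C9 stand in that region? I look at the midpoints of their changes. C3-C9 reaches half of its change at 44% of the stretch of the path in which the bonds change. C9-C1 reaches half of its change at 51% of that stretch. And the stages? Along the path the bonds change in one stage.

I move on to the product side. Again I look at C9 between C1 and C3, and at the energy there. On this side of the top, at 74% of the stretch of the path in which the bonds change the electronic energy at B3LYP-D3(BJ)/def2-SVP in the gas phase is 36.0 kcal/mol above the minimum at the reactant end of the path, with C9-C1 at 1.80 Å (bond order 0.74), C3-C9 at 2.31 Å (0.16).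

One question is left: the height of the climb itself. How much does it cost to carry the formyl carbon across the ring? The saddle point stands for a 57.9 kcal/mol barrier in electronic energy above the minimum at the reactant end of the path at B3LYP-D3(BJ)/def2-SVP in the gas phase. On the same geometries, the second level yields a 60.4 kcal/mol barrier in electronic energy above the minimum at the reactant end of the path at ωB97M-V/def2-TZVP//B3LYP-D3(BJ)/def2-SVP in the gas phase.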